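Question: how does the transfer of two hydrogen atoms in `C=C(C)[C:2]#[N:4].[OH:1][NH2:3]>>C=C(C)/[CH:2]=[N:4]/[H].[O:1]=[NH:3]` run, how high is its barrier, and what does its transition state look like?

The forecaster pictured a double hydrogen transfer through a closed loop of the reacting atoms. As drawn, C2-H3 forms and N4-H1 forms, while N3-H3 breaks and O1-H1 breaks. To keep the names straight, partner A is `[NH2:3][OH:1]`, which bears O1, N3, H3 and H1, and partner B is `C=C(C)[C:2]#[N:4]`, which bears C2 and N4.

The forecaster reasoned that H3 would travel to C2 with the character of a hydride. It thought that H1 would travel as a proton toward the lone pair on N4. The forecaster mistakenly judged the oxidised remnant of the donor to be a poor sink for the two hydrogens (that remnant is what has lost them, and their sink is the nitrile), and it reasoned that a triple bond should be a reluctant acceptor. The forecaster concluded that the saddle point would be reached with both new bonds fairly developed, so the transition state was expected to be central. It expected the new bond to carbon to be advanced at that point. The bond from oxygen to H1 was expected to be stretched though still intact, since the forecaster thought that the proton's motion would trail the motion toward carbon. On the energy, the forecaster argued that two strong bonds would have to break at once, and it thought that the cyclic arrangement would only partly compensate for this.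

Now the calculation. The optimised saddle point is a ring of six reacting atoms, and the path runs in one stage. Its vibrational analysis shows a single imaginary frequency of 1193i cm-1. On the carbon side, the geometry has C2-H3 at 1.39 Å at the transition state, against C2-H3 at 1.11 Å at the product end of the path. For this distance, the blind forecast of 1.40 Å for C2-H3 at the transition state came out 0.01 Å too long, which counts as a hit. On the oxygen side the starting value is O1-H1 at 0.98 Å at the reactant end of the path, and at the saddle point the structure shows O1-H1 at 1.39 Å at the transition state. The forecast of 1.20 Å for O1-H1 came out 0.19 Å too short.

How far have the four bonds come? For what follows, the charges are IAO charges and the bond orders are of Wiberg's kind, in the IAO basis, at B3LYP-D3(BJ)/def2-SVP. At carbon, C2-H3 has made 41% of its change in bond order at the transition state, and for its counterpart on the donor, N3-H3 has made 43% of its change in bond order. For the other hydrogen, N4-H1 has made 67% of its change in bond order, and O1-H1 has made 68% of its change in bond order. The guess that the proton's motion would trail the motion toward carbon does not hold: H1 is ahead of H3. Over the whole set, the four forming and breaking bonds have made 55% of their change in bond order on average. As to where the saddle point lies on the path, the blind forecast that the transition state would be central holds: this is a central transition state.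

The energy remains. By convention, the level is ωB97M-V/def2-TZVP//B3LYP-D3(BJ)/def2-SVP in the gas phase and the energies are given in electronic energy, unless something else is named; a barrier is counted from the complex of the two partners. The two ends of the path are separated by a 19.6 kcal/mol reaction energy in electronic energy between the minima at the two ends of the path at ωB97M-V/def2-TZVP//B3LYP-D3(BJ)/def2-SVP in the gas phase. The climb to the saddle point comes out as a barrier in electronic energy above the complex of the two partners at ωB97M-V/def2-TZVP//B3LYP-D3(BJ)/def2-SVP in the gas phase that comes to 46.2 kcal/mol. Set against this value, the blind forecast of 40.0 kcal/mol for the barrier in electronic energy above the complex of the two partners at ωB97M-V/def2-TZVP//B3LYP-D3(BJ)/def2-SVP in the gas phase came out 6.2 kcal/mol too low.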